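The tert-butyl member: `CC(C)(C)/[CH:9]=[CH:3]/[CH2:1][Si:2](F)(F)F>>CC(C)(C)[C@H:9]([CH:3]=[CH2:1])[Si:2](F)(F)F`. The methyl member: `C/[CH:9]=[CH:3]/[CH2:1][Si:2](F)(F)F>>C[C@H:9]([CH:3]=[CH2:1])[Si:2](F)(F)F`. As drawn, from left to right, either reaction is a 1,3-silyl shift of an allylsilane.

What stays the same in both reactions is the reacting frame: a chain of three carbon atoms, C1, C3 and C9, with a silicon atom, Si2, at its methylene end. Si2 carries three fluorine atoms and is bonded to C1, and C3 is joined to C9 by a trans double bond. In both reactions the bond Si2-C9 forms and the bond Si2-C1 breaks, and the silicon atom passes from one end of the chain to the other. The double bond changes place with it: C3-C9 drops to a single bond and C1-C3 rises to a double bond. The one group that is changed stands on C9: the tert-butyl member has a tert-butyl group there, and the methyl member has a methyl group. The changed group therefore sits directly on a reacting atom, the carbon that receives the silicon. Each product is again an allylsilane, now branched: C9 is a stereocentre bearing hydrogen, the changed group, the trifluorosilyl group and a vinyl group made up of C3 and C1, with C1 as its terminal methylene carbon.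

Both media use one set of geometries, optimised in the gas phase; gaps of 1.0 kcal/mol or less are left uncalled; both members' barriers are counted from the reactant at its lowest located minimum; the numbers compared are electronic energies at B3LYP-D3(BJ)/def2-SVP. The barriers in the gas phase are 45.8 kcal/mol for the tert-butyl member and 47.1 kcal/mol for the methyl member, a gap of 1.3 kcal/mol with the tert-butyl member as the lower. The tert-butyl member's barrier stands at 44.9 kcal/mol and the methyl member's at 46.0 kcal/mol in a conductor-like polarizable continuum model of toluene, a gap of 1.1 kcal/mol with the tert-butyl member as the lower. Set against the gas phase, the conductor-like model of toluene moves the tert-butyl member's barrier by -0.9 kcal/mol and the methyl member's by -1.1 kcal/mol; the gap, the methyl member's barrier less the tert-butyl member's, goes from +1.3 kcal/mol to +1.1 kcal/mol: a move of 0.2 kcal/mol. With 245 pairs of 186 reactions of this class counted, by size, the median move is 0.6 kcal/mol for a barrier and 0.2 kcal/mol for a gap, and eight gaps of ten move by 0.5 kcal/mol or less; among the 158 pairs with a called gap in the gas phase the order is the same in the conductor-like model of toluene for 154, the other way round for none and too close to call for 4; the count takes in this pair too. When a further pair of the class is taken up, the gap in the conductor-like model of toluene is usually found within 0.5 kcal/mol of the gap in the gas phase; a barrier by itself moves by 0.6 kcal/mol in the median, at least twice as far as a gap (0.2 kcal/mol); none of these numbers says how accurate the continuum model is. This pair's gap moves by 0.2 kcal/mol, within the allowance of 0.5 kcal/mol; the pair's order holds: the tert-butyl member has the lower barrier in the gas phase and in the conductor-like model of toluene.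

How often such an estimate holds was counted on some computed cases of the class; for further cases it may hold less often.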